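`CC(C)(C)[S@:3](=[O:5])[S:2][CH2:1]C#N`

A tert-butyl group sits on S3 and a cyano group on C1 in the step as drawn: `CC(C)(C)[S@:3](=[O:5])[S:2][CH2:1]C#N>>CC(C)(C)[S:3][OH:5].N#C[CH:1]=[S:2]`.

The step drawn here, read from left to right, is a syn elimination of a thiosulfinate over five centres, giving a thiocarbonyl compound and a sulfenic acid.

In the thiosulfinate, S3 also carries O5 and S2, and it is drawn as a stereocentre. C1 is a methylene carbon bonded to S2, and H1 is one of its two hydrogens. H1 leaves C1 and passes to O5: H1-C1 breaks and H1-O5 forms. S2-S3 breaks, and the molecule comes apart into two. C1-S2 rises to a double bond, and S3-O5 drops to a single bond. One product is the sulfenic acid, with the tert-butyl group and O5 on S3 and the former H1 on O5; S3 is no stereocentre there. The other is the thiocarbonyl compound, in which C1 carries one hydrogen and the cyano group. At the saddle point H1, C1, S2, S3 and O5 form a ring of five atoms.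

The geometries are those optimised in the gas phase, and a solvent model enters by single-point energies on them; a barrier is counted from the reactant at its lowest located minimum; barriers are told in electronic energy, at B3LYP-D3(BJ)/def2-SVP.

This step has a barrier of 14.5 kcal/mol in the gas phase and one of 13.6 kcal/mol in a conductor-like polarizable continuum model of acetonitrile: the change of medium shifts the barrier by -0.9 kcal/mol.

In the class as counted, 89 steps, this change of medium moves the barrier by +0.9 kcal/mol in the median; +0.1 kcal/mol to +1.5 kcal/mol covers eight of ten steps; this step is one of the counted; it lies below that span.

When a further step of the class is taken up, add 0.9 kcal/mol to the value in the gas phase, and the result estimates that step's barrier in the conductor-like model of acetonitrile, plus or minus 0.8 kcal/mol, the span's greatest distance from the median; the margin speaks of the shift alone and leaves open whether the continuum model is right; the margin of this class is larger than half of its median shift (0.8 kcal/mol against 0.9 kcal/mol): in eight of ten counted steps the barrier shifts the same way, by +0.1 kcal/mol at one end and +1.5 kcal/mol at the other.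

With this step's own numbers the rule reads 14.5 kcal/mol plus 0.9 kcal/mol, or 15.4 kcal/mol, beside 13.6 kcal/mol computed in the conductor-like model of acetonitrile, so that 1.8 kcal/mol lies between the two, outside the margin; without the 0.9 kcal/mol of the rule the gap is 0.9 kcal/mol, the smaller of the two: here the 0.9 kcal/mol takes the estimate further off. Oxidised sulfur needs a larger basis than def2-SVP. B3LYP-D3(BJ)/def2-SVP puts this step's gas-phase barrier too low: on the same geometries ωB97M-V/def2-TZVP gives 22.9 kcal/mol.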